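The groups at the reacting atoms can be read off the reaction as drawn: `C=CC[N:1]=[N+:7]=[N-:4].C/[CH:3]=[CH:8]\[N+](=O)[O-]>>C=CC[N:1]1[N:7]=[N:4][C@@H:8]([N+](=O)[O-])[C@H:3]1C`. As drawn, from left to right, this step is a 1,3-dipolar cycloaddition of an azide to an alkene. Two molecules stand on the left. The first is allyl azide, a chain of three nitrogen atoms, N1, N7 and N4, with the allyl group on the end atom N1; N7 carries a formal positive charge and N4 a formal negative charge. The second is a nitroalkene whose double bond joins C3 and C8: C3 bears a methyl group, C8 bears a nitro group, and these two groups are drawn cis to each other. Each of the two alkene carbons also carries one hydrogen. The reacting atoms are thus the two ends of the azide and the two ends of the alkene double bond. One molecule stands on the right, and it holds every atom of the two on the left. It is a triazoline, a five-membered ring of three nitrogen atoms and two carbon atoms. The new bonds are N1-C3 and N4-C8: the allyl-bearing nitrogen joins the methyl-bearing carbon, and the negatively charged end of the azide joins the nitro-bearing carbon. C3-C8 and N1-N7 each drop to a single bond. The formal charges on N7 and N4 are gone from the drawing of the product. C3 and C8 are drawn there as stereocentres, each with a defined configuration. The class is one in which two molecules become one; energies, geometries and harmonic frequencies alike come from B3LYP-D3(BJ)/def2-SVP, gas phase; each reaction energy is the difference between the separate, relaxed molecules of the two sides: what the product side has, less what the reactant side has. The correction of this step is +4.2 kcal/mol: its reaction energy is -28.4 kcal/mol in electronic energy and -24.2 kcal/mol with zero-point energy. Joining two molecules into one turns part of their free motion into vibrations; each vibration holds zero-point energy even at absolute zero, and the product side carries more of that energy. Over 22,029 computed steps of every class in which two molecules become one (up to 28 non-hydrogen atoms), the corrections centre on a median of +4.5 kcal/mol, with four in five between +3.4 kcal/mol and +5.6 kcal/mol; for a step whose class is not counted, that gives: electronic reaction energy plus 4.5 kcal/mol, margin 1.1 kcal/mol. That count is mostly of cycloadditions, though, and a whole class of any kind can lie outside its margin. For the 636 steps counted in this class alone the correction has a median of +4.0 kcal/mol and spans +3.6 kcal/mol to +4.5 kcal/mol in four cases of five; this step lies inside that range. On a further step of the class the estimate of the reaction energy with zero-point energy is its electronic reaction energy plus 4.0 kcal/mol, give or take 0.5 kcal/mol, that range's farthest reach from its median; the two margins come from how far the corrections scatter; the error of the level itself is in neither. Worked on this step, the rule by the count of molecules gives -23.9 kcal/mol; computed: -24.2 kcal/mol; 0.3 kcal/mol apart, inside the count's margin of 1.1 kcal/mol. With the class's median instead, -28.4 kcal/mol plus 4.0 kcal/mol makes -24.4 kcal/mol, 0.2 kcal/mol away from the computed -24.2 kcal/mol, inside the class's margin of 0.5 kcal/mol; the nearer estimate is the class's.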